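`C/[CH:5]=[CH:7]/[CH:4]=[CH2:3].N#CCOC(=O)[CH:2]=[CH2:8]`

Start with what stays the same in both reactions. The ester `[CH2:8]=[CH:2]C(=O)OCC#N` is the partner each time, and its two alkene carbons, C2 and C8, are the atoms that meet the diene. The diene is a chain of four carbons, C3, C4, C7 and C5, with a methylene end at C3. Two bonds form, C3-C8 and C5-C2, and a ring of six carbons closes. In the same step C4-C7 rises to a double bond, while C3-C4, C7-C5 and C8-C2 each drop to a single bond.

What have we changed? One group, the one on C5. In `[CH2:3]=[CH:4]/[CH:7]=[CH:5]/C` it is a methyl group, in `[CH2:3]=[CH:4]/[CH:7]=[CH:5]/C(F)(F)F` a trifluoromethyl group. Where does it sit relative to the reacting atoms? Directly on one of them: C5 is a carbon that takes on a new bond. You now have two questions to carry along. What does the swap do to the barrier? And what does it do at the transition state, bond by bond?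

Unless something else is named, an energy here is an electronic energy at ωB97M-V/def2-TZVP on geometries from B3LYP-D3(BJ)/def2-SVP in the gas phase, and a barrier is counted from the separated molecules. With that in hand, take the barrier. As computed, going from the methyl member to the trifluoromethyl member raises the barrier in electronic energy above the separated molecules at ωB97M-V/def2-TZVP//B3LYP-D3(BJ)/def2-SVP in the gas phase by 2.8 kcal/mol, from 14.1 kcal/mol to 16.9 kcal/mol.

Now the transition states. In each member the reacting atoms form a ring of six atoms, and the shape is exo, with the ester's carbonyl group s-cis to the reacting double bond beside it. By bond order is meant the Wiberg bond order in the IAO basis, at B3LYP-D3(BJ)/def2-SVP. The bond to ask about is C5-C2, the new bond on the carbon that carries the group. Then comes C3-C8, at the other end of the diene. How far has each come, in each member? The two members are about the same in the mean share of their change in bond order that the two forming bonds have made, the share of its change in bond order that C3-C8 has made and the share of its change in bond order that C5-C2 has made, all at the transition state. And within the methyl member, which of the two is further along? Here the calculation finds that at the transition state of the methyl member, C5-C2 is less advanced than C3-C8.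

Next, how evenly do the bonds change? The synchronicity at the transition state of the methyl member, 0.62, is smaller than that at the transition state of the trifluoromethyl member, 0.75. Where on the path does the saddle point sit? The transition state is early in both members.

Where does the step end? The reaction energy in electronic energy between the separate, relaxed molecules of the two sides at ωB97M-V/def2-TZVP//B3LYP-D3(BJ)/def2-SVP in the gas phase for the trifluoromethyl member, -48.2 kcal/mol, is lower than that for the methyl member, -46.1 kcal/mol.

What do the two members show with the functional used for the geometries alone? In the calculation, the barrier in electronic energy above the separated molecules at B3LYP-D3(BJ)/def2-SVP in the gas phase for the methyl member, 6.1 kcal/mol, is lower than that for the trifluoromethyl member, 8.9 kcal/mol.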